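`N[C:9](=O)[NH:8]/[C:2](O)=[CH:6]/O>>[H]/[N:8]=[C:2](/O)[CH:6](O)[C:9](N)=O` As drawn, the reactant is a urea whose substituted nitrogen sits on an enediol carbon, each alkene carbon bearing a hydroxyl group. The product is an imidic acid joined to a hydroxyl-bearing carbon that now carries the primary amide. The carbamoyl group changes its place: C9-C6 forms and N8-C9 breaks, and the reacting atoms close a ring of four atoms at the transition state.

The IAO charges on the labelled atoms, at B3LYP-D3(BJ)/def2-SVP, in e, each at the reactant end of the path, at the transition state and at the product end: C9 0.50, 0.49, 0.43; N8 -0.37, -0.61, -0.49; C2 0.16, 0.30, 0.33; C6 0.02, -0.04, 0.01. N8 is the nitrogen between the carbamoyl carbon and the enediol, drawn with one hydrogen on both sides of the arrow; in the calculation, at the transition state N8 is more negative than at the reactant end of the path, by 0.24 e, and than at the product end, by 0.12 e. C2 is the hydroxyl-bearing carbon next to that nitrogen, the alkene carbon of the reactant that is the imine carbon of the product, and on the way to the transition state C2 has become more positive by 0.14 e: the largest such shift among the labelled atoms. Summed without regard to sign, the charge on the labelled atoms is larger at the transition state than at either end of the path.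

The Wiberg bond orders (IAO basis, at B3LYP-D3(BJ)/def2-SVP) of the bonds that change, again at the reactant end of the path, the transition state and the product end: C9-C6 0.02, 0.24, 0.92; N8-C9 1.06, 0.32, 0.01; N8-C2 1.05, 1.22, 1.90; C2-C6 1.71, 1.29, 0.94. The carbonyl carbon C9 of the carbamoyl group keeps its amino group and its oxygen throughout, while its third partner is exchanged for C6, the alkene carbon that bears a hydrogen and a hydroxyl group; the computed orders show that of the bonds that form or break, N8-C9, which breaks, has come furthest at the transition state, 70% of its change in bond order, and C9-C6, which forms, least, 25%. The Wiberg orders of an atom's own changing bonds, summed at the reactant end of the path, then at the transition state, then at the product end: N8 (N8-C9 and N8-C2): 2.11, 1.54, 1.91, with its lowest value at the transition state; C2 (N8-C2 and C2-C6): 2.76, 2.51, 2.84, with its lowest value at the transition state. Where a labelled atom with two or more changing bonds is more negative at the transition state than at either end of the path, the sum of these bonds' orders is lowest at the transition state, by 0.10 or more against both ends, in 95 of every 100 such atoms in the steps computed for this set as this one was, neither lowest nor highest by that much in 5, and highest in 0; N8 belongs to the 95 with the lowest sum at the transition state. For this passage of the carbamoyl group from nitrogen to carbon through the ring of four atoms, the calculation gives a barrier in electronic energy above the minimum at the reactant end of the path at ωB97M-V/def2-TZVP//B3LYP-D3(BJ)/def2-SVP in the gas phase that comes to 72.2 kcal/mol.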